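`CC/[C:6](=[CH:4]/[CH-:9][N+:1]#[C:7]C)[CH3:8]`

A methyl group, C8, sits on C6, which also carries an ethyl group and is double-bonded to C4. A second methyl group sits on C7, the carbon at the end of the ylide unit, and C7 is triple-bonded to the positively charged N1. Between these two ends, C4 is joined to the carbanionic carbon C9, and C9 is joined to N1. The reaction as drawn is `CC/[C:6](=[CH:4]/[CH-:9][N+:1]#[C:7]C)[CH3:8]>>CC[C:6](/[CH:4]=[CH:9]\[N:1]=[CH:7]\C)=[CH2:8]`. As drawn, from left to right, this step is a [1,6] shift of hydrogen from a methyl group, cis to the dipole on the far carbon of the vinyl group, to the nitrile carbon of a C-vinyl nitrile ylide, giving a 2-azatriene. The H8-C8 bond breaks and the H8-C7 bond forms. In the drawn product, C8-C6 rises to a double bond, C4-C9 rises to a double bond, C6-C4 drops to a single bond, and N1-C7 drops to a double bond. How high is the saddle point of this shift, and how far does that number differ from level to level?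

The saddle point and the minima on both sides were optimised at B3LYP-D3(BJ)/def2-SVP; each further level is a single point on those structures. The level is B3LYP-D3(BJ)/def2-SVP in the gas phase, the energies are given in electronic energy and a barrier is counted from the reactant at its lowest located minimum, unless something else is named. For the shift of H8, the calculation finds a barrier that comes to 13.1 kcal/mol above the reactant at its lowest located minimum, in electronic energy at B3LYP-D3(BJ)/def2-SVP in the gas phase. A first single point on the optimised structures gives a barrier that comes to 14.5 kcal/mol above the reactant at its lowest located minimum, in electronic energy at B3LYP-D3(BJ)/def2-TZVP//B3LYP-D3(BJ)/def2-SVP in the gas phase. A second single point, with another functional and another basis set, gives a barrier that comes to 15.7 kcal/mol above the reactant at its lowest located minimum, in electronic energy at M06-2X/6-311+G(d,p)//B3LYP-D3(BJ)/def2-SVP in the gas phase.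

What separates the two ends of the path? The optimised structures yield a -22.9 kcal/mol reaction energy between the reactant and the product, each at its lowest located minimum, in electronic energy at B3LYP-D3(BJ)/def2-SVP in the gas phase. The first single point yields a -23.3 kcal/mol reaction energy between the reactant and the product, each at its lowest located minimum, in electronic energy at B3LYP-D3(BJ)/def2-TZVP//B3LYP-D3(BJ)/def2-SVP in the gas phase. The second single point yields a -25.9 kcal/mol reaction energy between the reactant and the product, each at its lowest located minimum, in electronic energy at M06-2X/6-311+G(d,p)//B3LYP-D3(BJ)/def2-SVP in the gas phase.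

How far does each single-point barrier stand from that of the geometry's own level? From B3LYP-D3(BJ)/def2-SVP to B3LYP-D3(BJ)/def2-TZVP//B3LYP-D3(BJ)/def2-SVP the barrier, counted from the reactant at its lowest located minimum, rises by 1.4 kcal/mol; both barriers are in electronic energy in the gas phase. From B3LYP-D3(BJ)/def2-SVP to M06-2X/6-311+G(d,p)//B3LYP-D3(BJ)/def2-SVP the barrier, counted from the reactant at its lowest located minimum, rises by 2.6 kcal/mol; both barriers are in electronic energy in the gas phase.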